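Let us start with what the forecaster had in front of it, and what it lacked. It had the drawn structures, the list of bonds that change, and the method to be used. It had no energy, no length and no bond order. You are in the same position for a moment, so look at the reactant `[H]/[N:4]=[C:6](\[NH:2]C)[CH:1](N)[C:7]#N`.

What is joined to what? C6 is the amidine carbon: it carries the imine nitrogen N4, the methylamino nitrogen N2 and the carbon C1. C1 in turn carries a free amino group and the cyano carbon C7. The products are `N[CH:1]=[C:6]=[NH:4]` and `C[NH:2][C:7]#N`. Read them against the reactant and you see what has to happen. N2-C7 forms. C1-C7 breaks. N2-C6 breaks. The methylamino group moves from C6 over to the cyano carbon, and the molecule comes apart into two. The atoms N2, C6, C1 and C7 make up a ring of four, while N4 stands outside it.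

How did the forecaster go on from there? The forecaster reasoned that N2 has to cross a cramped four-centre arrangement, so the barrier should lie in the range of four-centre shifts. It reasoned that two bonds are given up for one new bond and that a cumulated product is made, so the reaction should cost energy. From that cost the forecaster concluded that the transition state should look like the products. It therefore expected C1-C7 to be long stretched there, and it expected N2-C6 to be considerably lengthened too. Its guess for the position of the saddle point was late.

Now to the calculation, and geometry comes before energy. Where does the cyano carbon stand at the start? The optimised reactant has C1-C7 measuring 1.47 Å at the reactant end of the path. At the saddle point you find C1-C7 measuring 2.12 Å at the transition state. On this distance, the forecast of 2.05 Å for C1-C7 came out 0.07 Å too short, which counts as a hit.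

And the bond from the migrating nitrogen to its old carbon? It begins as N2-C6 measuring 1.36 Å at the reactant end of the path, and the computed saddle point shows N2-C6 measuring 1.60 Å at the transition state. The forecast of 1.90 Å for N2-C6 came out 0.30 Å too long.

How far have the bonds come? A word on conventions is needed here: the bond orders are of Wiberg's kind, in the IAO basis and the charges are IAO charges, at B3LYP-D3(BJ)/def2-SVP. With that settled, N2-C7 stands at 71% of its change in bond order at the transition state, and C1-C7 stands at 66% of its change in bond order. For the third bond, N2-C6 stands at 39% of its change in bond order. You can set two of them side by side: the bond order of C1-C7 at the transition state, 0.35, is smaller than that of N2-C6, 0.74. Over all of them, the three forming and breaking bonds have made 59% of their change in bond order on average at the transition state. As to where the saddle point lies on the path, the blind forecast that the transition state would be late does not hold: the saddle point is central.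

How high is the climb? Note the convention: energies are given in electronic energy at ωB97M-V/def2-TZVP//B3LYP-D3(BJ)/def2-SVP in the gas phase, unless something else is named, and a barrier is counted from the minimum at the reactant end of the path. The calculation finds a 36.0 kcal/mol reaction energy in electronic energy between the minima at the two ends of the path at ωB97M-V/def2-TZVP//B3LYP-D3(BJ)/def2-SVP in the gas phase. For the step itself it arrives at a barrier of 90.5 kcal/mol in electronic energy above the minimum at the reactant end of the path at ωB97M-V/def2-TZVP//B3LYP-D3(BJ)/def2-SVP in the gas phase. For that height, the blind forecast of 45.0 kcal/mol for the barrier in electronic energy above the minimum at the reactant end of the path at ωB97M-V/def2-TZVP//B3LYP-D3(BJ)/def2-SVP in the gas phase came out 45.5 kcal/mol too low.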